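`C=CC[N+:6](=[CH2:3])[O-:8].C1CC1[CH:5]=[CH2:1]`

We start with what is drawn on the board. The nitrone `C=CC[N+:6](=[CH2:3])[O-:8]` carries an allyl group on N6, and its two reacting ends are the methylene carbon C3 and the oxygen O8. Its partner is an alkene with a bare methylene end, C1, and a substituted end, C5. In `[CH2:1]=[CH:5]C1CC1` the group on C5 is a cyclopropyl ring, and in `[CH2:1]=[CH:5][N+](=O)[O-]` it is a nitro group. That is the one change we make, and it sits directly on a reacting atom. C3-C1 forms and O8-C5 forms, and the reacting atoms make a ring of five atoms in an exo transition state in both members.

From the structures one would expect the cyclopropyl group to leave the alkene behaving much like a plain alkyl-substituted one. The forecaster reasoned that the nitro group would lower the alkene's empty orbital and polarize the double bond. It reasoned that the pairing of the nitrone's filled orbital with that empty orbital should be far better than in the cyclopropyl case. Charge transfer from the nitrone should then stabilize the transition state strongly. The forecaster expected the nitro member to have the lower barrier, and it expected a clear gap between the two.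

Energies are given in electronic energy at ωB97M-V/def2-TZVP//B3LYP-D3(BJ)/def2-SVP in the gas phase, unless something else is named, and a barrier is counted from the separated molecules. On the two barriers, the blind forecast that the nitro member would have the lower barrier holds: the barrier in electronic energy above the separated molecules at ωB97M-V/def2-TZVP//B3LYP-D3(BJ)/def2-SVP in the gas phase for the nitro member, 5.7 kcal/mol, is lower than that for the cyclopropyl member, 11.5 kcal/mol. Set side by side in the calculation, the barrier in electronic energy above the separated molecules at ωB97M-V/def2-TZVP//B3LYP-D3(BJ)/def2-SVP in the gas phase of the nitro member lies 5.8 kcal/mol below that of the cyclopropyl member. For the size of that gap, the blind forecast of 6.0 kcal/mol for the gap by which the nitro member would lie below the other, both barriers taken in electronic energy above the separated molecules at ωB97M-V/def2-TZVP//B3LYP-D3(BJ)/def2-SVP in the gas phase, came out 0.2 kcal/mol too large, which counts as a hit.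

We turn now to the two saddle points, one beside the other. By bond order is meant the Wiberg bond order in the IAO basis, by charge the IAO charge, at B3LYP-D3(BJ)/def2-SVP. The group stands on C5. The bond to ask about next is O8-C5. The share of its change in bond order that O8-C5 has made at the transition state of the cyclopropyl member, 31%, is larger than that at the transition state of the nitro member, 24%. For the nitro member, C3-C1 is further along than O8-C5 at the transition state of the nitro member. Across the pair, the two members are about the same in the share of its change in bond order that C3-C1 has made, the charge on C3 and the charge on C5, all at the transition state. On position along the path, the transition state is early in both members. As for where the step ends, the reaction energy in electronic energy between the separate, relaxed molecules of the two sides at ωB97M-V/def2-TZVP//B3LYP-D3(BJ)/def2-SVP in the gas phase for the nitro member, -38.8 kcal/mol, is lower than that for the cyclopropyl member, -36.3 kcal/mol.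

Now the charges. At the methylene end of the alkene, the charge on C1 at the transition state of the nitro member, -0.29 e, is more positive than that at the transition state of the cyclopropyl member, -0.32 e. At the oxygen of the nitrone, the charge on O8 at the transition state of the cyclopropyl member, -0.47 e, is more negative than that at the transition state of the nitro member, -0.40 e. Does that charge go along with the barrier here?

In this pair the lower barrier in electronic energy above the separated molecules at ωB97M-V/def2-TZVP//B3LYP-D3(BJ)/def2-SVP in the gas phase goes with the less negative charge on O8 at the transition state.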